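Student: What has to happen in `C[SiH:3](C)[CH2:7]/[CH:5]=[CH:4]/c1ccc(C#N)cc1>>C[SiH:3](C)[C@H:4](c1ccc(C#N)cc1)[CH:5]=[CH2:7]`, and how high is the barrier to it?

Tutor: Start with the bonds that have to be made and broken. One bond forms, Si3-C4, and one bond breaks, Si3-C7. Two further bonds change in the same step: C7-C5 rises to a double bond, and C5-C4 drops to a single bond.

Now let us read the left side of the arrow slowly, atom by atom. Si3 carries two methyl groups and one hydrogen, and its fourth bond goes to C7, a methylene carbon. C7 is joined to C5, and C5 is joined by a double bond to C4. The double bond is drawn trans, with C7 and the ring on opposite sides. C4 carries a six-membered benzene ring, and that ring bears a cyano group at the position opposite C4.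

Then read the right side the same way. Si3 still has its two methyl groups and its hydrogen, but its carbon neighbour is now C4. C4 bears four different groups as drawn: a hydrogen, the ring, Si3 and C5, and the product is drawn as one definite stereoisomer. C5 and C7 now make a vinyl group, with C7 as its methylene end. The double bond no longer stands next to the ring, for C4 lies between them.

Count the atoms on both sides and you find that nothing enters and nothing leaves: the two structures are isomers. No hydrogen changes its atom, and the cyano group and the ring are untouched. The silyl group has crossed from one end of the three-carbon chain to the other, and the double bond has shifted along that chain.

Now for your second question, how high the barrier stands.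

Each number in a solvent rests on single points at the gas-phase geometries, in electronic energy at B3LYP-D3(BJ)/def2-SVP, and is set against the gas phase; the barrier is counted from the minimum at the reactant end of the path; up to 0.5 kcal/mol counts as about the same.

The calculation gives a barrier of 46.2 kcal/mol in the gas phase.

With the conductor-like model, acetonitrile lowers the barrier by 2.1 kcal/mol; toluene lowers it by 1.1 kcal/mol.

With SMD, acetonitrile lowers the barrier by 1.9 kcal/mol; toluene lowers it by 0.4 kcal/mol: the second counts as about the same as in the gas phase.

The two continuum models part most for toluene: SMD gives a barrier 0.7 kcal/mol higher than the conductor-like model.

By charge is meant the IAO charge.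

The labelled atoms are the silicon Si3 and the three chain carbons C7, C5 and C4: Si3-C4 forms, Si3-C7 breaks, C7-C5 rises to a double bond and C5-C4 drops to a single bond.

At the transition state the labelled atoms bear 0.15 e more charge, signs aside, than at the reactant end of the path.

Of every 100 steps computed alike whose labelled atoms bear over 0.10 e more charge, signs aside, at the transition state, acetonitrile in the conductor-like model lowers the barrier in 62, leaves it about the same in 21 and raises it in 17: this step is one of the 62 with the lower barrier; in SMD acetonitrile lowers this step's barrier.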